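`CC(=O)[N-:7][N+:3](C)=[CH2:1].C[C:8]#[CH:5]>>CC(=O)[N:7]1[N:3](C)[CH2:1][C:8](C)=[CH:5]1`

`CC(=O)[N-:7][N+:3](C)=[CH2:1].FC(F)(F)[C:8]#[CH:5]>>CC(=O)[N:7]1[N:3](C)[CH2:1][C:8](C(F)(F)F)=[CH:5]1`

Read from left to right, both reactions drawn here are of one class: each is a 1,3-dipolar cycloaddition of an azomethine imine to an alkyne.

One group separates the two drawings: the alkyne carbon C8 bears a methyl group in the methyl member and a trifluoromethyl group in the trifluoromethyl member. That group sits directly on a reacting atom: C8 is one of the two carbons of the triple bond, and it is bonded to the group in both the alkyne and the product. Everything else in the drawings is shared. The azomethine imine is a chain of three atoms. C1 is a methylene end, double-bonded to N3; N3 carries a methyl group and the formal positive charge; N7 carries an acetyl group and the formal negative charge. The alkyne is terminal, with a hydrogen on C5. In both reactions, C1-C8 forms and N7-C5 forms. No bond breaks in either drawing: C1-N3 drops to a single bond, and C8-C5 drops to a double bond. Each product holds a five-membered ring with two adjacent nitrogens and no formal charges. Going round it, the atoms run N7, N3, C1, C8, C5 and back to N7, with the acetyl group on N7 and the methyl group on N3.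

At 1.0 kcal/mol or less a gap counts as too close to call; both members' barriers are counted from the separated molecules; the energies in both media rest on the geometries optimised in the gas phase; the numbers compared are electronic energies at B3LYP-D3(BJ)/def2-SVP.

In the gas phase one finds a barrier of 8.7 kcal/mol for the methyl member and of 2.0 kcal/mol for the trifluoromethyl member: the trifluoromethyl member has the lower barrier, by 6.7 kcal/mol.

The barriers in a conductor-like polarizable continuum model of toluene are 10.0 kcal/mol for the methyl member and 3.3 kcal/mol for the trifluoromethyl member: the trifluoromethyl member has the lower barrier, by 6.7 kcal/mol.

Going from the gas phase to the conductor-like model of toluene, the barrier of the methyl member moves by +1.3 kcal/mol, that of the trifluoromethyl member by +1.3 kcal/mol; the gap, the trifluoromethyl member's barrier less the methyl member's, stays at -6.7 kcal/mol: unchanged to the tenth.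

For the 57 pairs counted in this class, which 70 reactions make up, barriers move by 1.3 kcal/mol in the median, gaps by 0.2 kcal/mol, each taken without its sign; in eight of ten pairs the gap moves by 0.5 kcal/mol at most; where the gap is called in the gas phase, in 42 pairs, the order holds in the conductor-like model of toluene in 38, turns in none and is too close to call in 4; this pair is one of those counted.

When a further pair of the class is taken up, what the gap is in the gas phase serves as the estimate in the conductor-like model of toluene, and eight of ten stay within 0.5 kcal/mol of that; against a gap's 0.2 kcal/mol, a barrier's own median move is 1.3 kcal/mol: twice as much or more; how true the continuum model is lies outside these numbers.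

With 0.0 kcal/mol, the move of this pair's gap lies within the allowance of 0.5 kcal/mol; the order of the two holds, with the trifluoromethyl member the lower in the gas phase as in the conductor-like model of toluene.

How often such an estimate holds was counted on some computed cases of the class; for further cases it may hold less often.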